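In `CC[C:2]#[N+:3][CH2-:1].CO[C:5](C)=[CH2:8]>>CC[C:2]1=[N:3][CH2:1][CH2:8][C@:5]1(C)OC` two bonds have to be made, C2-C5 and C1-C8. C5-C8 drops to a single bond, and C2-N3 drops from a triple to a double bond. As drawn, from left to right, this step is a 1,3-dipolar cycloaddition of a nitrile ylide to an alkene. In the left-hand molecule, C1 is a methylene end with a formal negative charge, N3 bears a formal positive charge, and C2 carries the ethyl group. In the second molecule, C5 carries the methyl and methoxy groups, and C8 is the terminal methylene. The product has C1 bonded to C8 and C2 bonded to C5, so N3, C1, C8, C5 and C2 make up a five-membered ring, with the ethyl group on C2 and the methyl and methoxy groups on C5.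

The saddle point and the minima on both sides were optimised at B3LYP-D3(BJ)/def2-SVP in the gas phase; every other level here is a single point on those geometries. How high does the saddle point stand above the separated molecules, what is the reaction energy, and how far do these numbers differ from level to level? Unless the sentence names something else, read every energy as electronic energy at B3LYP-D3(BJ)/def2-SVP in the gas phase and every barrier as measured from the separated molecules. The calculation assigns the step a barrier of 8.7 kcal/mol above the separated molecules, in electronic energy at B3LYP-D3(BJ)/def2-SVP in the gas phase. For the passage from the two reactants to the ring, it returns a -65.4 kcal/mol reaction energy between the separate, relaxed molecules of the two sides, in electronic energy at B3LYP-D3(BJ)/def2-SVP in the gas phase.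

What does a change of basis set give? Two of the single points differ from the geometry's own level in the basis set alone. The first of these single points gives the step a barrier of 7.3 kcal/mol above the separated molecules, in electronic energy at B3LYP-D3(BJ)/6-31G(d)//B3LYP-D3(BJ)/def2-SVP in the gas phase. Beside this stands a -69.1 kcal/mol reaction energy between the separate, relaxed molecules of the two sides, in electronic energy at B3LYP-D3(BJ)/6-31G(d)//B3LYP-D3(BJ)/def2-SVP in the gas phase. With B3LYP-D3(BJ)/def2-SVP as the reference, B3LYP-D3(BJ)/6-31G(d)//B3LYP-D3(BJ)/def2-SVP gives a barrier, counted from the separated molecules, that is 1.4 kcal/mol lower, in electronic energy in the gas phase. The second single point carries a barrier of 10.8 kcal/mol above the separated molecules, in electronic energy at B3LYP-D3(BJ)/def2-TZVP//B3LYP-D3(BJ)/def2-SVP in the gas phase. For the whole step it comes out with a -60.2 kcal/mol reaction energy between the separate, relaxed molecules of the two sides, in electronic energy at B3LYP-D3(BJ)/def2-TZVP//B3LYP-D3(BJ)/def2-SVP in the gas phase. With B3LYP-D3(BJ)/def2-SVP as the reference, B3LYP-D3(BJ)/def2-TZVP//B3LYP-D3(BJ)/def2-SVP gives a barrier, counted from the separated molecules, that is 2.1 kcal/mol higher, in electronic energy in the gas phase.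

Two further levels use other functionals. One of them shares its basis set with the second single point above, the other with the geometry's own level. What do these two give for the same saddle point? The former yields a barrier of 12.2 kcal/mol above the separated molecules, in electronic energy at M06-2X/def2-TZVP//B3LYP-D3(BJ)/def2-SVP in the gas phase. Its figure for the whole step is a -68.2 kcal/mol reaction energy between the separate, relaxed molecules of the two sides, in electronic energy at M06-2X/def2-TZVP//B3LYP-D3(BJ)/def2-SVP in the gas phase. With B3LYP-D3(BJ)/def2-SVP as the reference, M06-2X/def2-TZVP//B3LYP-D3(BJ)/def2-SVP gives a barrier, counted from the separated molecules, that is 3.5 kcal/mol higher, in electronic energy in the gas phase. The latter yields a barrier of 7.8 kcal/mol above the separated molecules, in electronic energy at PBE0-D3(BJ)/def2-SVP//B3LYP-D3(BJ)/def2-SVP in the gas phase. Its figure for the whole step is a -74.8 kcal/mol reaction energy between the separate, relaxed molecules of the two sides, in electronic energy at PBE0-D3(BJ)/def2-SVP//B3LYP-D3(BJ)/def2-SVP in the gas phase. With B3LYP-D3(BJ)/def2-SVP as the reference, PBE0-D3(BJ)/def2-SVP//B3LYP-D3(BJ)/def2-SVP moves the barrier, counted from the separated molecules, by no more than 0.9 kcal/mol, in electronic energy in the gas phase: the two values count as about the same.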